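The forecaster's first thought, on seeing the two molecules side by side, was that a cycloaddition should close a ring in a single event. Let us put the structures on the board before we follow that thought. The reaction is `Cl[C:1](=[CH2:6])[CH:5]=[O:8].CCO[CH:3]=[CH2:9]>>CCO[C@H:3]1[O:8][CH:5]=[C:1](Cl)[CH2:6][CH2:9]1`, and partner A is `[CH2:6]=[C:1](Cl)[CH:5]=[O:8]`, which bears C1, C5, C6 and O8, and partner B is `[CH2:9]=[CH:3]OCC`, which bears C3 and C9. Reading the drawing, C6-C9 forms and O8-C3 forms, and the product `CCO[C@@H:3]1[CH2:9][CH2:6][C:1](Cl)=[CH:5][O:8]1` carries a six-membered ring with one oxygen in it. The chlorine stands on C1, the ethoxy group on C3.

Now the reasoning. The forecaster thought that the ethoxy group would push electron density toward C9 and leave C3 to carry developing positive character. It reasoned that the enal should accept at C6, helped by the chlorine on C1. From this polarisation the forecaster expected the carbon-carbon bond to be the more advanced of the two at the saddle point, and it expected the carbon-oxygen contact to be still long there. The forecaster argued that partners matched in polarity should meet a barrier below that of an all-carbon cycloaddition. It also expected an early transition state, with the double bonds of the reactants largely kept.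

We turn to the geometry of the saddle point, where the reacting atoms form a ring of six atoms in the endo arrangement. We start with the carbon-carbon contact: the optimised structure has C6-C9 measuring 1.93 Å at the transition state, on the way to C6-C9 measuring 1.53 Å at the product end of the path. The blind forecast of 2.05 Å for C6-C9 at the transition state was 0.12 Å too long, which counts as a hit. Across the ring, at the oxygen end, we find O8-C3 measuring 2.61 Å, against O8-C3 measuring 1.44 Å at the product end of the path. For this second contact, the blind forecast of 2.65 Å for O8-C3 at the transition state was 0.04 Å too long, which counts as a hit.

What moves in the imaginary mode? The saddle point has a single imaginary frequency of 441i cm-1, and of the stretching of the two forming bonds in the imaginary mode, C6-C9 makes up 94%.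

Lengths are one measure; how much bonding there is at those lengths is another, and for that we need a convention: the charges are IAO charges and the bond orders are of Wiberg's kind, in the IAO basis, at B3LYP-D3(BJ)/def2-SVP. On that footing, C6-C9 has made 53% of its change in bond order at the transition state, while O8-C3 has made 14% of its change in bond order. Around the rest of the ring we read C6-C1 with a bond order of 1.35, C9-C3 with a bond order of 1.40 and C5-O8 with a bond order of 1.58. Let us write the mean underneath: on average the two forming bonds stand at 33% of their change in bond order. Where the saddle point lies on the path: the blind forecast that the transition state would be early holds: this is an early transition state.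

Next, the electrons that pass between the two molecules. In the calculation, partner B has given up 0.31 e of charge at the transition state. At the oxygen we have O8 with a charge of -0.39 e at the reactant end of the path and O8 with a charge of -0.50 e at the transition state.

That leaves the energy, and before we write any value on the board we fix what it means: the level is ωB97M-V/def2-TZVP//B3LYP-D3(BJ)/def2-SVP in the gas phase and the energies are given in electronic energy, unless something else is named; a barrier is counted from the complex of the two partners. What does each molecule pay to reach its shape at the saddle point? Here the electronic distortion energy of partner A at B3LYP-D3(BJ)/def2-SVP in the gas phase, 15.5 kcal/mol, is larger than that of partner B, 11.4 kcal/mol. Set against these costs is an electronic interaction energy of -18.6 kcal/mol between the two distorted partners at the transition state at B3LYP-D3(BJ)/def2-SVP in the gas phase. For the whole step from one minimum to the other we get a reaction energy of -31.0 kcal/mol in electronic energy between the minima at the two ends of the path at ωB97M-V/def2-TZVP//B3LYP-D3(BJ)/def2-SVP in the gas phase. And the height of the climb itself: the computed path has an 18.4 kcal/mol barrier in electronic energy above the complex of the two partners at ωB97M-V/def2-TZVP//B3LYP-D3(BJ)/def2-SVP in the gas phase. The blind forecast of 13.0 kcal/mol for the barrier in electronic energy above the complex of the two partners at ωB97M-V/def2-TZVP//B3LYP-D3(BJ)/def2-SVP in the gas phase was 5.4 kcal/mol too low.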